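`CC(=O)[C:5]#[N+:9][O-:4].C/[CH:6]=[CH:1]/C=O`

A: How high is the barrier of this ring-forming step, and how far does it differ from one setting to another?

B: Start with the ring of five atoms in which the bonds change at the saddle point, C5, N9, O4, C6 and C1, and find them in the reaction as drawn: `CC(=O)[C:5]#[N+:9][O-:4].C/[CH:6]=[CH:1]/C=O>>CC(=O)[C:5]1=[N:9][O:4][C@H:6](C)[C@H:1]1C=O`. In the left-hand molecule C5 carries an acetyl group and is triply bonded to N9. N9 bears a formal positive charge and is singly bonded to O4, which bears a formal negative charge. In the right-hand molecule C6 and C1 are joined by a double bond; C6 carries a methyl group and C1 carries a formyl group. Three atoms from one molecule and two from the other make up those five. Now read the ends. C5 and O4 are the two ends of the three-atom unit, C6 and C1 the two ends of the double bond, so there are two ways to pair them, and the product as drawn shows the one this step takes: O4 joins C6, the carbon with the methyl group, and C5 joins C1, the carbon with the formyl group. C5-C1 forms and O4-C6 forms, so two bonds form in this step. C5-N9 drops to a double bond, and C1-C6 drops to a single bond. No bond breaks in the drawing: every pair of atoms joined in the reactants is still joined in the product. The formal charges on N9 and O4 are gone in the product as drawn. The product is a ring of C5, N9, O4, C6 and C1 with one carbon-nitrogen double bond, and the acetyl and formyl groups stand on neighbouring ring atoms. What the drawings leave open is the height of the barrier to that one saddle point.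

Each number in a solvent rests on single points at the gas-phase geometries, in electronic energy at B3LYP-D3(BJ)/def2-SVP, and is set against the gas phase; the barrier is counted from the complex of the two partners; up to 0.5 kcal/mol counts as about the same. The calculation gives this ring closure a barrier of 14.5 kcal/mol in the gas phase. The conductor-like model lowers the barrier by 0.4 kcal/mol in acetonitrile and lowers it by 0.2 kcal/mol in toluene: both count as about the same as in the gas phase. The acetyl group on C5 stands outside the ring of reacting atoms at the saddle point, as do the formyl group on C1 and the methyl group on C6. SMD lowers the barrier by 0.3 kcal/mol in acetonitrile and raises it by 0.3 kcal/mol in toluene: both count as about the same as in the gas phase. For each solvent the two continuum models, the conductor-like one and SMD, give barriers within 0.5 kcal/mol of each other. Charges are IAO charges. The labelled atoms are C5, N9 and O4 of the left-hand molecule and C6 and C1 of the right-hand one, and at them C5-C1 and O4-C6 form, C5-N9 drops to a double bond and C1-C6 drops to a single bond. At the transition state the labelled atoms bear 0.20 e less charge, signs aside, than at the reactant end of the path. In every 100 steps computed alike whose labelled atoms bear over 0.10 e less charge, signs aside, at the transition state, acetonitrile in the conductor-like model lowers the barrier in 31, raises it in 33 and leaves it about the same in 36: this step belongs to the 36 with about the same barrier; in SMD acetonitrile leaves this step's barrier about the same.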